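`Br[C:2]#[N+:8][O-:9].C[C:4](C)=[S:1]>>C[C:4]1(C)[O:9][N:8]=[C:2](Br)[S:1]1`

`Br[C:2]#[N+:8][O-:9].CC[C:4](C)=[S:1]>>CC[C@:4]1(C)[O:9][N:8]=[C:2](Br)[S:1]1`

The pair shown is made of two reactions of a single class: each time, from left to right as drawn, a 1,3-dipolar cycloaddition of a nitrile oxide to a thiocarbonyl group.

A single group separates the two: the methyl member has a methyl group on C4 where the ethyl member has an ethyl group. The left-hand side of each reaction holds two separate molecules: the nitrile oxide, in which C2 carries bromine and is triple-bonded to N8, with O9 on N8, and the thiocarbonyl compound, in which C4 is double-bonded to S1. The right-hand side holds one molecule, a ring of five atoms running C4, O9, N8, C2, S1. Its new bonds are C2-S1 and O9-C4. C2-N8 drops to a double bond, S1-C4 drops to a single bond, and the formal charges on N8 and O9 are gone. The changed group stands directly on C4, an atom whose bonds change: on the left-hand side at the thiocarbonyl carbon, on the right-hand side at the ring carbon joined to S1 and O9.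

Structures are not part of the comparison: reactants and products are those of B3LYP-D3(BJ)/def2-SVP, and so are the harmonic frequencies; the four reaction energies are computed at B3LYP-D3(BJ)/def2-SVP for the gas phase; one definition serves both members: right-hand side less left-hand side, taken between the separate, relaxed molecules of the two sides; two reaction energies within 1.0 kcal/mol of each other are too close to call; otherwise the more negative one is named as the lower; free energy is meant at 298.15 K, with each molecule as an ideal gas at 1 atm; where two molecules become one, the free motion of two is traded for vibration in one, and the entropy so lost puts the reaction energy in free energy above the electronic one. In electronic energy the methyl member shows a reaction energy of -46.4 kcal/mol, the ethyl member one of -47.8 kcal/mol; the ethyl member's reaction energy is the lower of the two, by 1.4 kcal/mol. In free energy, -30.0 kcal/mol is computed as the reaction energy of the methyl member, -31.5 kcal/mol as that of the ethyl member; the two differ by 1.5 kcal/mol, with the ethyl member the lower. Subtracting the methyl member's reaction energy from the ethyl member's gives the energy of a formal exchange: the ethyl member's reaction forwards, the methyl member's backwards. The shifts from electronic energy to free energy are +16.4 kcal/mol (the methyl member) and +16.3 kcal/mol (the ethyl member); the difference was -1.4 kcal/mol and becomes -1.5 kcal/mol: a change of 0.1 kcal/mol. In this class, where 83 pairs of 59 reactions are counted, this change of the kind of energy shifts a reaction energy by 16.4 kcal/mol and the difference within a pair by 0.8 kcal/mol, median sizes; in eight pairs out of ten the difference changes by at most 1.0 kcal/mol; for the 55 pairs that can be ranked in electronic energy, the ranking in free energy is the same in 53, reversed in none and too close to call in 2; this pair is one of the pairs counted for the class. For a pair of the class that was not counted, carry the difference in electronic energy over unchanged; eight times out of ten the difference in free energy lies within 1.0 kcal/mol of that; of the 55 ranked pairs the ranking survives in 53; single reaction energies are shifted at least twice as much, 16.4 kcal/mol against 0.8 kcal/mol in the median; agreement between the two settings is counted; the accuracy of the harmonic treatment is a separate matter. The rule, applied to this pair, misses by 0.1 kcal/mol, within the 1.0 kcal/mol allowed; in electronic energy as in free energy, the lower reaction energy belongs to the ethyl member.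

How often such an estimate holds was counted on some computed cases of the class; for further cases it may hold less often.

B3LYP-D3(BJ)/def2-SVP puts the electronic reaction energies too high: on the same geometries ωB97M-V/def2-TZVP gives -54.4 kcal/mol for the methyl member and -55.3 kcal/mol for the ethyl member.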